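Let us begin at the reactant end of the path, with one structure on the board and every bond as it is drawn: `COC(=O)C[C:5](CC(=O)OC)=[O+:7][O-:1]`. We read it from the middle outward. C5 carries two arms, and the two arms are drawn alike: each is a methylene group joined to a methyl ester group. C5 also has a double bond to O7. O7 bears a formal positive charge and is joined to O1, a terminal oxygen with a formal negative charge. That makes three atoms in an open chain, C5, O7 and O1, and these are the atoms we keep our eyes on. Now we write the whole step, with the labels on the reacting atoms: `COC(=O)C[C:5](CC(=O)OC)=[O+:7][O-:1]>>COC(=O)C[C:5]1(CC(=O)OC)[O:7][O:1]1`. As drawn, from left to right, this step is a closure of a carbonyl oxide to a dioxirane.

Let us go through the right-hand side with care. C5, O7 and O1 stand in a three-membered ring, and the formal charges are gone. One bond forms, C5-O1, between the carbon and the terminal oxygen. C5-O7 drops to a single bond. O7 and O1 stay joined to each other, and both ester arms stay on C5, drawn on the right as they are on the left. What the drawing leaves open is how high the path goes and where along it the transition state lies.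

We agree on our terms at this point. The level is B3LYP-D3(BJ)/def2-SVP in the gas phase and the energies are given in electronic energy, unless something else is named; a barrier is counted from the minimum at the reactant end of the path. Charges are IAO charges and bond orders are Wiberg bond orders in the IAO basis. The path runs in one stage.

The bond to look at is C5-O1, the one that forms, and we put its length and bond order on the board beside the energy. 4% into the stretch of the path in which the bonds change, the electronic energy at B3LYP-D3(BJ)/def2-SVP in the gas phase stands at 25.0 kcal/mol above the minimum at the reactant end of the path; C5-O1 is 2.02 Å long (bond order 0.36).

Where does the transition state lie? The transition state comes at 6% of the stretch of the path in which the bonds change.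

And what sort of transition state do we have when we go by the bond change itself? Judged by how far the bond change has come at the transition state, 11% (under 40% early, over 60% late), the transition state is early; the per cent of the stretch says where it lies on the way, which is another measure.

How high is that saddle point? We write the climb as a barrier of 25.0 kcal/mol in electronic energy above the minimum at the reactant end of the path at B3LYP-D3(BJ)/def2-SVP in the gas phase. Right beside it we put a barrier of 22.8 kcal/mol in electronic energy above the minimum at the reactant end of the path at ωB97M-V/def2-TZVP//B3LYP-D3(BJ)/def2-SVP in the gas phase.

Where on the stretch does C5-O1 pass the middle of its change? C5-O1 is half changed at 40% of the stretch of the path in which the bonds change.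

We go on along the path. The atoms to look at are again C5 and O1, and we ask the same of them: length, bond order, energy. 98% into the stretch of the path in which the bonds change, the electronic energy at B3LYP-D3(BJ)/def2-SVP in the gas phase stands at 7.9 kcal/mol below the minimum at the reactant end of the path; C5-O1 is 1.47 Å long (bond order 0.89).

At 98% of that stretch the path is not yet at its end: the energy there lies 11.2 kcal/mol above the minimum at the product end of the path. The calculation finds a reaction energy in electronic energy between the minima at the two ends of the path at B3LYP-D3(BJ)/def2-SVP in the gas phase that comes to -19.1 kcal/mol.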